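What happens when this cyclopentadiene meets the furyl enone, and how high does the barrier lie?

Let us read the drawing slowly: `C(Oc1ccc(C(=O)/[CH:4]=[CH:7]/c2occc2)cc1)[C@@H]1CO1.[CH:6]1[CH:5]=[CH:1]C[CH:3]=1.c1c(cccc1)Nc1c(Nc2ccccc2)c(c1=O)=O>>[C@H:7]1([C@@H:1]2C[C@@H:3]([CH:6]=[CH:5]2)[C@H:4]1C(=O)c1ccc(cc1)OC[C@H]1OC1)c1ccco1.c1(=O)c(c(Nc2ccccc2)c1=O)Nc1ccccc1`. C4 and C7 are joined by the double bond of the substrate. C4 carries the ketone carbonyl, and that carbonyl carries an aryl ring. C7 carries the furan ring. The para position of the aryl ring bears an ether oxygen, and a short chain links that oxygen to the epoxide ring. In the cyclopentadiene, C1 and C5 share one double bond, C3 and C6 share the other, and a methylene group links C1 to C3. The diphenylsquaramide stands on both sides of the arrow, drawn the same.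

Two bonds form, C7-C1 and C4-C3. C4-C7, C1-C5 and C6-C3 each drop to a single bond, and C5-C6 turns into a double bond. As drawn, the step is a Diels-Alder reaction of an unsaturated carbonyl compound with a squaramide beside it.

The forecaster was given the drawings, the changing bonds, the method and what was asked, but no number. The forecaster reasoned that the two nitrogen-hydrogen groups of the squaramide should bind the ketone oxygen and make the enone more electron-poor. The forecaster judged the beta carbon C7 to be the electrophilic end. It expected C7-C1 to be the shorter forming bond at the transition state, and it expected binding at the carbonyl to increase that imbalance. The forecaster thought the furyl group on C7 should work against this somewhat, so the imbalance should stay moderate. The forecaster pictured a simple enone with cyclopentadiene as the reference for the barrier. It expected the beta substituent and the lost conjugation to add to that barrier, and it expected the squaramide to take away somewhat more. The geometries and energies were computed with OrbMol v2 (a neural network potential). The potential approximates ωB97M-V with def2-TZVPD. Energies and geometries both include a correction from a small network trained on related steps at the potential's target DFT level.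

Now the transition state itself. The computed structure shows C7-C1 at 2.03 Å and C4-C3 at 2.42 Å at the saddle point. The forecast of 2.08 Å for C7-C1 is 0.05 Å longer than the calculated value. The guess of 2.55 Å for C4-C3 is 0.13 Å longer than the calculated value. Beside these stand a C7-C1 distance of 1.57 Å at the end of the path and a C4-C3 distance of 1.58 Å at the end of the path.

Next come the bond orders. GFN2-xTB provided the Wiberg bond orders. The forming pair carries a C7-C1 bond order of 0.41 at the transition state and a C4-C3 bond order of 0.21. The double bond of the substrate carries a C4-C7 bond order of 1.36. Within the cyclopentadiene ring sit a C1-C5 bond order of 1.40, a C5-C6 bond order of 1.40 and a C6-C3 bond order of 1.51.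

That leaves the energy of the step. Gas-phase electronic energy is meant, measured from the starting minimum; at the start of the path the molecules lie together as one complex. The calculation shows a barrier that comes to 19.0 kcal/mol. The blind forecast of 18.0 kcal/mol for the barrier lies 1.0 kcal/mol under the calculated value. For the step as a whole, the computed structures have a reaction energy that comes to -17.0 kcal/mol between the two end minima, where the products lie together as one complex. A single conformer and arrangement of the partners was followed, and a lower one is not ruled out. The drawing leaves out a hydrogen bond from a hydrogen on nitrogen of the diphenylsquaramide to a carbonyl oxygen (two bonds from C4), present at all three points. A hydrogen bond that is not drawn joins another hydrogen on nitrogen of the diphenylsquaramide to a carbonyl oxygen (two bonds from C4) at all three points.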